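At the reactant end of the path, before any bond has started to change, there are two separate molecules, and the reaction as drawn is `C/[CH:4]=[S+:6]/[O-:5].O=C(C1CC1)[CH:9]=[CH2:1]>>C[C@@H:4]1[S:6][O:5][CH2:1][C@H:9]1C(=O)C1CC1`.

As drawn, from left to right, this step is a 1,3-dipolar cycloaddition of a sulfine (a thiocarbonyl oxide) to an alkene.

What does the sulfine carry at its reacting atoms? In `C/[CH:4]=[S+:6]/[O-:5]` the chain of reacting atoms runs C4, S6, O5. C4 bears one hydrogen and a methyl group and is joined by a double bond to S6. S6 has a formal positive charge and holds no group beyond C4 and O5. O5 is a terminal oxygen with a formal negative charge.

What does the alkene carry? In `[CH2:1]=[CH:9]C(=O)C1CC1` the double bond joins C1 and C9. C1 is a bare methylene end with two hydrogens. C9 bears one hydrogen and the carbonyl carbon of a ketone, and that carbonyl carbon in turn bears a cyclopropyl group, a ring of three carbons. The ketone and the cyclopropyl group stand next to the reacting atoms, and none of their own bonds is on the list of those that change.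

Which atoms find each other? Two new bonds are needed. C4-C9 forms between the carbon of the sulfine and the alkene carbon that bears the ketone. O5-C1 forms between the terminal oxygen and the methylene end. C4-S6 drops to a single bond, and C9-C1 drops to a single bond. The formal charges on S6 and O5 are gone in the product.

What stands at the far end of the path? The product `C[C@@H:4]1[S:6][O:5][CH2:1][C@H:9]1C(=O)C1CC1` is a saturated ring of five members, read round as C4, S6, O5, C1, C9. The methyl group stays on C4, the cyclopropyl ketone stays on C9, and C1 is now a methylene group between O5 and C9. C4 and C9 are both drawn as stereocentres, side by side in the ring.

What shape does the path pass through on its way there? The transition state is exo, with the ketone's carbonyl group s-trans to the reacting C9-C1 double bond, and at the saddle point the reacting atoms form a ring of five atoms.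

A bond's progress is the share made of its change in Wiberg bond order from end to end of the path; the energies, electronic, in the gas phase, at B3LYP-D3(BJ)/def2-SVP, count from the complex of the two partners. 12.9 kcal/mol up to the saddle point, -33.8 kcal/mol from end to end of the path. At the saddle point C4-C9 measures 2.35 Å (bond order 0.31) and O5-C1 measures 1.97 Å (bond order 0.43). On the mean the two forming bonds have come 37% of their way at the saddle point; the 299 steps of its class computed alike show a median of 37%, eight of ten between 33% and 39%: this step lies inside that span. Of these steps the half with a reaction energy of -30.6 kcal/mol or under has its saddle points at a median of 36%, the other half at 38%: in this class the bonds have come less far at the saddle points of the more downhill steps; this step is of the more downhill half. Three classes, computed alike and ordered by their median reaction energies, each with that median and, behind it, the median of how far the bonds have come at its saddle points: 1,461 steps of the kind a 1,3-dipolar cycloaddition of a nitrile oxide to an alkene: -34.6 kcal/mol, 26%; this step's own class, 299 steps: -30.6 kcal/mol, 37%; 409 steps of the kind a retro-hetero-Diels-Alder loss of carbon dioxide from a 3,6-dihydro-2-pyranone to a diene: -0.4 kcal/mol, 53%. In this step's class the bonds have come within 4 points of the class's median in eight of ten or more of the steps: so much to allow for on a next step of the class; less far the more downhill that next step is. The def2-SVP basis is too small for the bonds of oxidised sulfur. On the same geometries the more reliable ωB97M-V/def2-TZVP gives this step a barrier of 21.2 kcal/mol and a reaction energy of -28.8 kcal/mol. At ωB97M-V/def2-TZVP the median reaction energy for this step's class would be about -27 kcal/mol in place of -30.6 kcal/mol. At ωB97M-V/def2-TZVP the median reaction energy for the 1,3-dipolar cycloaddition of a nitrile oxide to an alkene would be about -45 kcal/mol in place of -34.6 kcal/mol.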